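In `C[C:3](C)=[S+:8][O-:7]`, C3 carries two methyl groups and a double bond to S8; S8 bears a formal positive charge and O7 a formal negative one. In `C[C:4]#[C:1]c1ccccc1Cl`, a triple bond joins C4, which carries a methyl group, to C1, which carries a benzene ring with a chlorine on the carbon next to the point of attachment. The step as drawn is `C[C:3](C)=[S+:8][O-:7].C[C:4]#[C:1]c1ccccc1Cl>>C[C:3]1(C)[S:8][O:7][C:1](c2ccccc2Cl)=[C:4]1C`.

What kind of step is this? The step drawn here, read from left to right, is a 1,3-dipolar cycloaddition of a sulfine (a thiocarbonyl oxide) to an alkyne. Two bonds form: C3-C4 and O7-C1. C3-S8 drops to a single bond, and C4-C1 drops to a double bond. The product holds a five-membered ring with sulfur and oxygen side by side.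

What should the climb cost? The forecaster reasoned that an alkyne would be a less reactive partner than an alkene, with a tighter pi system. It expected the linear unit to pay for bending at the transition state. The two methyl groups should add some cost as C3 pyramidalizes. The chlorine was thought to twist the ring out of the alkyne plane and to add some hindrance near the oxygen.

And what should the whole step release? The forecaster argued that two pi bonds, one of them the weak carbon-sulfur pi bond, would be traded for two sigma bonds. It expected the loss of the dipole's charge separation to help as well. The weak sulfur-oxygen bond and the ring double bond, which the forecaster mistook for unconjugated although as drawn it is conjugated with the benzene ring and a lone pair on O7, were expected to give some of that back. The forecaster concluded that the step would be clearly exothermic.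

How high is the barrier, then? The level is ωB97M-V/def2-TZVP//B3LYP-D3(BJ)/def2-SVP in the gas phase and the energies are given in electronic energy, unless something else is named; a barrier is counted from the separated molecules. The calculation arrives at a barrier in electronic energy above the separated molecules at ωB97M-V/def2-TZVP//B3LYP-D3(BJ)/def2-SVP in the gas phase that comes to 25.4 kcal/mol. The blind forecast of 22.0 kcal/mol for the barrier in electronic energy above the separated molecules at ωB97M-V/def2-TZVP//B3LYP-D3(BJ)/def2-SVP in the gas phase lies 3.4 kcal/mol under the calculated value.

Does that number depend on the method? With the saddle point and the minima on both sides kept as optimised at B3LYP-D3(BJ)/def2-SVP, the barrier in electronic energy above the separated molecules in the gas phase comes to 14.9 kcal/mol at B3LYP-D3(BJ)/def2-SVP, 26.4 kcal/mol at B3LYP/6-31G(d), 22.6 kcal/mol at B3LYP-D3(BJ)/def2-TZVP and 25.4 kcal/mol at ωB97M-V/def2-TZVP. Two of these levels can be set against the geometry's own. Set against B3LYP-D3(BJ)/def2-SVP, B3LYP/6-31G(d)//B3LYP-D3(BJ)/def2-SVP raises the barrier, counted from the separated molecules, by 11.5 kcal/mol, both in electronic energy in the gas phase. Set against B3LYP-D3(BJ)/def2-SVP, B3LYP-D3(BJ)/def2-TZVP//B3LYP-D3(BJ)/def2-SVP raises the barrier, counted from the separated molecules, by 7.7 kcal/mol, both in electronic energy in the gas phase.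

Last come the continuum media. Going from the gas phase to a conductor-like polarizable continuum model of acetonitrile at B3LYP-D3(BJ)/def2-SVP, in electronic energy, raises the barrier, counted from the separated molecules, by 2.2 kcal/mol, and going from the gas phase to the SMD (solvation model based on density) continuum model of acetonitrile at B3LYP-D3(BJ)/def2-SVP, in electronic energy, raises the barrier, counted from the separated molecules, by 2.8 kcal/mol. Going from the gas phase to a conductor-like polarizable continuum model of toluene at B3LYP-D3(BJ)/def2-SVP, in electronic energy, raises the barrier, counted from the separated molecules, by 1.3 kcal/mol, and going from the gas phase to the SMD (solvation model based on density) continuum model of toluene at B3LYP-D3(BJ)/def2-SVP, in electronic energy, raises the barrier, counted from the separated molecules, by 2.6 kcal/mol.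

Where does the step lead? The path ends with a reaction energy in electronic energy between the minima at the two ends of the path at ωB97M-V/def2-TZVP//B3LYP-D3(BJ)/def2-SVP in the gas phase that comes to -37.1 kcal/mol. Beside it stands a reaction energy in electronic energy between the minima at the two ends of the path at B3LYP-D3(BJ)/def2-SVP in the gas phase that comes to -42.8 kcal/mol. The calculation adds a reaction energy in electronic energy between the separate, relaxed molecules of the two sides at ωB97M-V/def2-TZVP//B3LYP-D3(BJ)/def2-SVP in the gas phase that comes to -44.9 kcal/mol. The blind forecast of -34.0 kcal/mol for the reaction energy in electronic energy between the separate, relaxed molecules of the two sides at ωB97M-V/def2-TZVP//B3LYP-D3(BJ)/def2-SVP in the gas phase lies 10.9 kcal/mol over the calculated value.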